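Start with the drawing, `F[C:9]([CH:2]=[C:7]=[O:3])=[O:5].C[C:1]#[CH:8]>>C[c:1]1[o:5][c:9](F)[cH:2][c:7](=[O:3])[cH:8]1`, and with what sits on the reacting atoms. On the oxoketene, C9 carries a fluorine and the doubly bonded O5. C9 is joined through C2 to C7, the central carbon of the ketene, and C7 carries O3. On the alkyne, C1 bears the methyl group and C8 bears a hydrogen.

As drawn, from left to right, this step is a [4+2] cycloaddition of an alpha-oxoketene with an alkyne to a 4H-pyran-4-one.

Two bonds form, O5-C1 and C7-C8. The drawn product holds a six-membered ring. O3 stays outside that ring as the carbonyl oxygen on C7. In the same step O5-C9 drops to a single bond, C2-C7 drops to a single bond, C1-C8 drops from a triple to a double bond and C9-C2 rises to a double bond.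

What would you expect from these structures alone? From the structures one would expect C7 to be the strongly electrophilic centre, so the alkyne should reach toward it first. The forecaster reasoned that C8 would be the attacking carbon. Positive character should then develop on C1, next to the methyl group. O5 was thought to be a poor nucleophile, and its bond to C1 should lag. The forecaster concluded that C7-C8 would change before O5-C1. It reasoned that the pull between C1 and the oxygen lone pairs would close the second bond with no minimum in between, so the path should run in one stage. The forecaster argued that the alkyne would have to distort, and it expected that cost to enter the barrier. The forecaster judged that the transition state would be central.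

Now walk the path with me, and first fix the conventions. Unless something else is named, an energy here is an electronic energy at B3LYP-D3(BJ)/def2-SVP in the gas phase, and a barrier is counted from the complex of the two partners. Bond orders are Wiberg bond orders in the IAO basis and charges are IAO charges.

Keep your eye on O5-C1 and C7-C8. 3% into the stretch of the path in which the bonds change, the electronic energy at B3LYP-D3(BJ)/def2-SVP in the gas phase stands at 10.2 kcal/mol above the complex of the two partners; O5-C1 is 2.61 Å long (bond order 0.02), C7-C8 is 2.39 Å long (0.11).

Where does the transition state lie? The transition state comes at 33% of the stretch of the path in which the bonds change. Is that position early or central? The blind forecast that the transition state would be central does not hold: the two forming bonds have made 27% of their change in bond order at the transition state, on average: by that measure (under 40% early, over 60% late) it is early; where it lies on the way, in per cent of the stretch, is another measure.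

Do O5-C1 and C7-C8 change together or one after the other? The blind forecast that C7-C8 would change before O5-C1 along the path holds: along the path C7-C8 changes before O5-C1. You can see it in the midpoints of the two bonds: C7-C8 reaches half of its change at 36% of the stretch of the path in which the bonds change, and O5-C1 reaches half of its change at 68% of that stretch.

And the shape of the whole path? The blind forecast that the path would run in one stage holds: the path runs in one stage.

How high is the climb? The calculation gives a 23.3 kcal/mol barrier in electronic energy above the complex of the two partners at ωB97M-V/def2-TZVP//B3LYP-D3(BJ)/def2-SVP in the gas phase. Beside it stands a 16.8 kcal/mol barrier in electronic energy above the complex of the two partners at B3LYP-D3(BJ)/def2-SVP in the gas phase. The blind forecast of 23.0 kcal/mol for the barrier in electronic energy above the complex of the two partners at B3LYP-D3(BJ)/def2-SVP in the gas phase was 6.2 kcal/mol too high.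

Go back to the transition state and read O5-C1 and C7-C8 there. 33% into the stretch of the path in which the bonds change, the electronic energy at B3LYP-D3(BJ)/def2-SVP in the gas phase stands at 16.8 kcal/mol above the complex of the two partners; O5-C1 is 2.43 Å long (bond order 0.09), C7-C8 is 1.87 Å long (0.48).

The point at 33% of that stretch is not the path's end: its energy stands 62.1 kcal/mol above the minimum at the product end of the path. The whole step has a reaction energy in electronic energy between the minima at the two ends of the path at B3LYP-D3(BJ)/def2-SVP in the gas phase that comes to -45.3 kcal/mol.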